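The bonds to be made and broken in `C[S@:6](=[O:2])[CH2:8][CH2:5]c1cccc(F)c1>>C[S:6][OH:2].Fc1cccc([CH:5]=[CH2:8])c1` are three: H5-O2 forms, H5-C5 breaks and C8-S6 breaks. On the left, S6 carries the methyl group and O2, and it is joined through C8 to C5, which bears the fluorinated aromatic ring and H5. C5-C8 rises to a double bond, and S6-O2 drops to a single bond. The two molecules that leave are `C[S:6][OH:2]`, where O2 now holds the former H5, and the alkene `C=Cc1cccc(F)c1`. As drawn, from left to right, this step is a sulfoxide syn elimination.

The saddle point and the minima on both sides were optimised at B3LYP-D3(BJ)/def2-SVP in gas phase, and every other level here is a single point on those geometries. How high is the barrier at the level that found the saddle point? What does each other level give for the same saddle point and the same minima? How far does each of those numbers lie from the one at the geometry's own level?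

What follows is electronic energy at B3LYP-D3(BJ)/def2-SVP in the gas phase wherever nothing else is named, with each barrier counted from the reactant at its lowest located minimum. The step has a barrier in electronic energy above the reactant at its lowest located minimum at B3LYP-D3(BJ)/def2-SVP in the gas phase that comes to 23.3 kcal/mol. The first single point keeps the basis set of the optimisation and takes a second functional, which gives a barrier in electronic energy above the reactant at its lowest located minimum at PBE0-D3(BJ)/def2-SVP//B3LYP-D3(BJ)/def2-SVP in the gas phase that comes to 24.6 kcal/mol. A third functional on that basis set gives a barrier in electronic energy above the reactant at its lowest located minimum at ωB97X-D/def2-SVP//B3LYP-D3(BJ)/def2-SVP in the gas phase that comes to 27.5 kcal/mol. That third functional on a second basis set gives a barrier in electronic energy above the reactant at its lowest located minimum at ωB97X-D/6-311+G(d,p)//B3LYP-D3(BJ)/def2-SVP in the gas phase that comes to 29.6 kcal/mol. A fourth functional comes with two basis sets of its own, and the first of them gives a barrier in electronic energy above the reactant at its lowest located minimum at M06-2X/6-31G(d)//B3LYP-D3(BJ)/def2-SVP in the gas phase that comes to 29.7 kcal/mol. Its other basis set gives a barrier in electronic energy above the reactant at its lowest located minimum at M06-2X/def2-TZVP//B3LYP-D3(BJ)/def2-SVP in the gas phase that comes to 32.3 kcal/mol.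

What energy separates the two sides of the reaction? The geometry's own level gives a 10.8 kcal/mol reaction energy in electronic energy between the separate, relaxed molecules of the two sides at B3LYP-D3(BJ)/def2-SVP in the gas phase. The second functional gives a 15.4 kcal/mol reaction energy in electronic energy between the separate, relaxed molecules of the two sides at PBE0-D3(BJ)/def2-SVP//B3LYP-D3(BJ)/def2-SVP in the gas phase. The third, on its two basis sets, gives an 11.5 kcal/mol reaction energy in electronic energy between the separate, relaxed molecules of the two sides at ωB97X-D/def2-SVP//B3LYP-D3(BJ)/def2-SVP in the gas phase and a 10.7 kcal/mol reaction energy in electronic energy between the separate, relaxed molecules of the two sides at ωB97X-D/6-311+G(d,p)//B3LYP-D3(BJ)/def2-SVP in the gas phase. The fourth, on its two, gives a 13.5 kcal/mol reaction energy in electronic energy between the separate, relaxed molecules of the two sides at M06-2X/6-31G(d)//B3LYP-D3(BJ)/def2-SVP in the gas phase and a 15.8 kcal/mol reaction energy in electronic energy between the separate, relaxed molecules of the two sides at M06-2X/def2-TZVP//B3LYP-D3(BJ)/def2-SVP in the gas phase.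

Now the barriers again, each set against the geometry's own level, in the same order of levels. For the first single point, going from B3LYP-D3(BJ)/def2-SVP to PBE0-D3(BJ)/def2-SVP//B3LYP-D3(BJ)/def2-SVP, in electronic energy in the gas phase, raises the barrier, counted from the reactant at its lowest located minimum, by 1.3 kcal/mol. For the next, going from B3LYP-D3(BJ)/def2-SVP to ωB97X-D/def2-SVP//B3LYP-D3(BJ)/def2-SVP, in electronic energy in the gas phase, raises the barrier, counted from the reactant at its lowest located minimum, by 4.2 kcal/mol. With the basis set changed as well, going from B3LYP-D3(BJ)/def2-SVP to ωB97X-D/6-311+G(d,p)//B3LYP-D3(BJ)/def2-SVP, in electronic energy in the gas phase, raises the barrier, counted from the reactant at its lowest located minimum, by 6.3 kcal/mol. Of the remaining pair, going from B3LYP-D3(BJ)/def2-SVP to M06-2X/6-31G(d)//B3LYP-D3(BJ)/def2-SVP, in electronic energy in the gas phase, raises the barrier, counted from the reactant at its lowest located minimum, by 6.4 kcal/mol. Finally, going from B3LYP-D3(BJ)/def2-SVP to M06-2X/def2-TZVP//B3LYP-D3(BJ)/def2-SVP, in electronic energy in the gas phase, raises the barrier, counted from the reactant at its lowest located minimum, by 9.0 kcal/mol.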